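Student: In `CC(=O)[CH2:1][O:4][N:6](C)C>>CC(=O)[CH2:1][N+:6](C)(C)[O-:4]`, how does the carbon get from oxygen to nitrogen, and how high is the climb?

Tutor: Start with what the drawing shows. The reactant `CC(=O)[CH2:1][O:4][N:6](C)C` has a methylene carbon, C1, bonded on one side to the carbonyl carbon of a methyl ketone and on the other side to O4. O4 is bonded to N6, and N6 carries two methyl groups. In the product `CC(=O)[CH2:1][N+:6](C)(C)[O-:4]` the same methylene carbon sits on N6, which now has four substituents and a formal positive charge, while O4 is bonded to nitrogen alone and has a formal negative charge. The oxygen-nitrogen link is drawn on both sides of the arrow. Two bonds change: C1-O4 breaks and C1-N6 forms. C1 therefore moves from one atom to that atom's direct neighbour.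

Before any numbers, here is what a forecaster who saw only the structures made of this. The forecaster reasoned that a neutral starting material should be more stable than a product with separated charges, so the path would run upward in energy. It expected the transition state to lie late, close to the product. The forecaster thought that the neighbouring carbonyl group could steady negative charge on C1 as the carbon loosened from oxygen. It expected C1-O4 to change before C1-N6, with the nitrogen lone pair capturing the carbon afterwards. The forecaster argued that a carbon shared between two electronegative atoms in a tight three-centre arrangement should be costly, and it expected a high barrier. It also expected a single smooth rise to one transition state and a direct collapse to the product, without an intermediate.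

Now walk along the computed path. Two conventions come ahead of everything else. For the energies, the level is B3LYP-D3(BJ)/def2-SVP in the gas phase and the energies are given in electronic energy, unless something else is named; a barrier is counted from the minimum at the reactant end of the path. For the bonding, by bond order is meant the Wiberg bond order in the IAO basis, by charge the IAO charge.

Look at C1 and its two partners in the middle of the stretch, where the carbon sits between oxygen and nitrogen: at 52% of the stretch of the path in which the bonds change the electronic energy at B3LYP-D3(BJ)/def2-SVP in the gas phase is 71.3 kcal/mol above the minimum at the reactant end of the path, with C1-N6 at 1.88 Å (bond order 0.32), C1-O4 at 1.83 Å (0.56).

Where does the saddle point come? In the calculation the transition state comes at 64% of the stretch of the path in which the bonds change. On its position, the blind forecast that the transition state would be late does not hold: judged by how far the bond changes have come, the transition state is central.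

How high is the top? The path's own level yields a barrier of 73.3 kcal/mol in electronic energy above the minimum at the reactant end of the path at B3LYP-D3(BJ)/def2-SVP in the gas phase. A single-point energy on the same geometries gives a barrier of 72.0 kcal/mol in electronic energy above the minimum at the reactant end of the path at ωB97M-V/def2-TZVP//B3LYP-D3(BJ)/def2-SVP in the gas phase. Set against that height, the blind forecast of 42.0 kcal/mol for the barrier in electronic energy above the minimum at the reactant end of the path at B3LYP-D3(BJ)/def2-SVP in the gas phase was 31.3 kcal/mol too low.

Next, look at the same three atoms close to the product end of the stretch. There, at 92% of the stretch of the path in which the bonds change the electronic energy at B3LYP-D3(BJ)/def2-SVP in the gas phase is 63.2 kcal/mol above the minimum at the reactant end of the path, with C1-N6 at 1.69 Å (bond order 0.78), C1-O4 at 1.99 Å (0.08).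

Do the two bonds change one by one? Each bond has its own midpoint on the path: C1-O4 is half changed at 55% of the stretch of the path in which the bonds change, and C1-N6 is half changed at 64% of that stretch. As for the sequence, the blind forecast that C1-O4 would change before C1-N6 along the path has the numbers leaning in its favour: they put C1-O4 ahead, though not by enough on every measure for a firm call.

What remains is the shape of the path as a whole. The forecast that the path would run in one stage holds: along the path the bonds change in one stage.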